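How high is the barrier of the step below, and how far does that number differ from one level of theory to the next?

The reaction as drawn is `N#CC/C=[C:6]1/[CH2:3][C:7](=O)[O:5]1>>N#CCC=[C:6]=[CH2:3].O=[C:7]=[O:5]`. The reactant holds a four-membered ring of three carbons and one oxygen. In this ring C7 carries the carbonyl oxygen and is bonded to O5 and to the ring methylene C3. C6 stands between C3 and O5, and it also carries an exocyclic double bond to a carbon that bears a methylene group and, on that, the cyano group. Setting the two sides against each other, C3-C7 breaks and O5-C6 breaks. C3-C6 rises to a double bond, and C7-O5 rises to a double bond. In the allene, C6 stands between two double bonds and C3 is the methylene end, while C7 and O5 leave in carbon dioxide. The step drawn here, read from left to right, is a loss of carbon dioxide from a 4-alkylidene beta-lactone to an allene.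

The saddle point of this step and the minima on both sides were optimised at B3LYP-D3(BJ)/def2-SVP in the gas phase, and every other level is a single point on those geometries. Three questions are open. What does going from the geometry's own level to each of the others do to the barrier? What is the barrier at each level? And what is the reaction energy at each level?

Energies are given in electronic energy at B3LYP-D3(BJ)/def2-SVP in the gas phase, unless something else is named, and a barrier is counted from the reactant at its lowest located minimum. The levels built on the same functional come first. Set against B3LYP-D3(BJ)/def2-SVP, B3LYP/6-31G(d)//B3LYP-D3(BJ)/def2-SVP moves the barrier, counted from the reactant at its lowest located minimum, by 0.1 kcal/mol, which counts as about the same, both in electronic energy in the gas phase (this shift includes the effect of dropping the dispersion correction). Next stands the dispersion term inside the geometry's own level. At B3LYP-D3(BJ)/def2-SVP, in electronic energy, the D3(BJ) dispersion term moves the barrier, counted from the reactant at its lowest located minimum, by 0.8 kcal/mol, which counts as about the same. Three further functional names remain, taken one after another. Set against B3LYP-D3(BJ)/def2-SVP, M06-2X/6-311+G(d,p)//B3LYP-D3(BJ)/def2-SVP raises the barrier, counted from the reactant at its lowest located minimum, by 4.1 kcal/mol, both in electronic energy in the gas phase. The same comparison, still from the geometry's own level, applies to the next one. Set against B3LYP-D3(BJ)/def2-SVP, PBE0-D3(BJ)/def2-SVP//B3LYP-D3(BJ)/def2-SVP raises the barrier, counted from the reactant at its lowest located minimum, by 5.4 kcal/mol, both in electronic energy in the gas phase. The last level in this series is taken the same way. Set against B3LYP-D3(BJ)/def2-SVP, ωB97X-D/def2-SVP//B3LYP-D3(BJ)/def2-SVP raises the barrier, counted from the reactant at its lowest located minimum, by 7.3 kcal/mol, both in electronic energy in the gas phase.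

With the shifts in place, the barriers themselves come next, in the same order of levels. The barrier in electronic energy above the reactant at its lowest located minimum in the gas phase, always with the saddle point and the minima on both sides as optimised at B3LYP-D3(BJ)/def2-SVP, comes to 47.6 kcal/mol at B3LYP-D3(BJ)/def2-SVP, 47.7 kcal/mol at B3LYP/6-31G(d), 48.4 kcal/mol at B3LYP/def2-SVP, 51.7 kcal/mol at M06-2X/6-311+G(d,p), 53.0 kcal/mol at PBE0-D3(BJ)/def2-SVP and 54.9 kcal/mol at ωB97X-D/def2-SVP.

Now the two sides as separate molecules, the allene and carbon dioxide against the reactant. The calculation arrives at a reaction energy in electronic energy between the separate, relaxed molecules of the two sides at B3LYP-D3(BJ)/def2-SVP in the gas phase that comes to 1.1 kcal/mol. The first single point brings a reaction energy in electronic energy between the separate, relaxed molecules of the two sides at B3LYP/6-31G(d)//B3LYP-D3(BJ)/def2-SVP in the gas phase that comes to -0.4 kcal/mol. The second brings a reaction energy in electronic energy between the separate, relaxed molecules of the two sides at B3LYP/def2-SVP//B3LYP-D3(BJ)/def2-SVP in the gas phase that comes to -1.8 kcal/mol. Next comes a reaction energy in electronic energy between the separate, relaxed molecules of the two sides at M06-2X/6-311+G(d,p)//B3LYP-D3(BJ)/def2-SVP in the gas phase that comes to -0.4 kcal/mol. The fifth entry in the series is a reaction energy in electronic energy between the separate, relaxed molecules of the two sides at PBE0-D3(BJ)/def2-SVP//B3LYP-D3(BJ)/def2-SVP in the gas phase that comes to 8.5 kcal/mol. The sixth closes the series with a reaction energy in electronic energy between the separate, relaxed molecules of the two sides at ωB97X-D/def2-SVP//B3LYP-D3(BJ)/def2-SVP in the gas phase that comes to 5.2 kcal/mol.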